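The alkene `C/[CH:8]=[CH:9]/CO` has a methyl group on C8 and a hydroxymethyl group on C9, and each of these two carbons also bears one hydrogen. The methyl and hydroxymethyl groups are drawn trans across the C8-C9 double bond, and the hydroxyl oxygen stands two bonds away from C9. The peracid `Clc1ccc([C:5](=[O:6])[O:2][OH:7])cc1` has its carbonyl carbon C5 on a benzene ring that carries chlorine in the para position. C5 bears the doubly bonded O6 and the singly bonded O2; O2 is joined to O7, and H7 ends the chain on O7. The reaction as drawn is `C/[CH:8]=[CH:9]/CO.Clc1ccc([C:5](=[O:6])[O:2][OH:7])cc1>>C[C@@H:8]1[C@@H:9](CO)[O:7]1.Clc1ccc([C:5]([OH:6])=[O:2])cc1`. The step drawn here, read from left to right, is an epoxidation of an alkene by a peracid (the Prilezhaev reaction). Three bonds form and two break, and three further bonds change order, all in the same step. O7 is the oxygen that the alkene receives: C8-O7 and C9-O7 are new bonds, and O7-O2 breaks. O7-H7 breaks as well, and H7-O6 forms on the oxygen that was doubly bonded to C5. C8-C9 drops to a single bond. Within the peracid, O2-C5 rises to a double bond and C5-O6 drops to a single bond. The epoxide `C[C@H:8]1[O:7][C@@H:9]1CO` has as its new feature a three-membered ring of C8, C9 and O7, with C8 bearing the methyl group and C9 the hydroxymethyl group. The carboxylic acid `[O:2]=[C:5]([OH:6])c1ccc(Cl)cc1` has O2 as its carbonyl oxygen and O6 as its hydroxyl oxygen. The chlorinated benzene ring and the hydroxyl group of the hydroxymethyl arm have no part in the bond changes. Geometries from B3LYP-D3(BJ)/def2-SVP; on them electronic energies in the gas phase, barriers from the separated molecules. From B3LYP-D3(BJ)/def2-SVP to B3LYP-D3(BJ)/def2-TZVP this step's barrier goes from 5.7 kcal/mol to 8.3 kcal/mol: by +2.6 kcal/mol. The 149 steps of its class computed alike show +1.9 kcal/mol in the median for that change, eight of ten between +0.8 kcal/mol and +3.1 kcal/mol: this step lies inside that span. A next step of this class computed alike: its barrier at B3LYP-D3(BJ)/def2-SVP plus the class's median, give or take 1.2 kcal/mol, is what to expect at B3LYP-D3(BJ)/def2-TZVP: it held in eight of ten or more of these steps. Tried on this step: 7.6 kcal/mol expected, 8.3 kcal/mol found at B3LYP-D3(BJ)/def2-TZVP: off by 0.7 kcal/mol, inside the allowance.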